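Which bonds change in this step, between which atoms, and what barrier does the calculation give for it?

In the reaction as drawn, `CC(=O)[N-:8][N+:3](C)=[CH2:7].CC(=O)O[CH:6]=[CH2:2]>>CC(=O)O[C@@H:6]1[CH2:7][N:3](C)[N:8](C(C)=O)[CH2:2]1`, an acetyl group sits on N8, a methyl group sits on N3, and an acetoxy group sits on C6.

The step drawn here, read from left to right, is a 1,3-dipolar cycloaddition of an azomethine imine to an alkene.

The azomethine imine is an open chain of three reacting atoms, N8, N3 and C7. N8 carries the formal negative charge and N3 the formal positive charge, and C7 is a methylene end joined to N3 by a double bond. In the alkene, C6 bears one hydrogen and the ester oxygen, and a double bond joins it to C2, the other methylene end. C7-C6 forms and N8-C2 forms, two new bonds. C7-N3 drops to a single bond, and C6-C2 drops to a single bond. The product is a five-membered ring of C6, C7, N3, N8 and C2, in which the two adjacent nitrogens carry no formal charge. C6 is a stereocentre there, drawn with one configuration, and its ring neighbours are the methylene carbons C7 and C2.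

The level is B3LYP-D3(BJ)/def2-SVP throughout, and the kind of energy is electronic; a solvent model enters by single points alone, on the geometries optimised in the gas phase; the zero of every barrier is the separated molecules. From the gas phase to a conductor-like polarizable continuum model of toluene this step's barrier goes from 7.1 kcal/mol to 8.3 kcal/mol: the change of medium shifts the barrier by +1.2 kcal/mol. With 222 steps of this class counted, the shifts centre on a median of +1.6 kcal/mol, with eight of ten inside +0.8 kcal/mol to +2.6 kcal/mol; this step is one of the counted; it lies within that span. As for a further step of this class, its barrier in the gas phase plus 1.6 kcal/mol stands for the one in the conductor-like model of toluene; the margin on that is 1.0 kcal/mol, the farthest that the span runs from its median; what the margin covers is the shift's spread among the counted steps, not a model's error; with 1.0 kcal/mol of margin on 1.6 kcal/mol, eight cases of ten share the sign of the shift, while its size runs from +0.8 kcal/mol to +2.6 kcal/mol. For the step at hand, 7.1 kcal/mol plus 1.6 kcal/mol gives 8.7 kcal/mol, and the calculation in the conductor-like model of toluene has 8.3 kcal/mol, and that leaves 0.4 kcal/mol, inside the margin; with nothing added the gap would be 1.2 kcal/mol. The path computed for this step runs through the exo saddle point.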